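A: Start with the groups on the reacting atoms in `C/[N:3]=[CH:5]/[CH:9]=[C:7](/c1ccc(C(F)(F)F)cc1)[CH3:8]>>C[NH:3]/[CH:5]=[CH:9]\[C:7](c1ccc(C(F)(F)F)cc1)=[CH2:8]`. C7 bears the methyl carbon C8 and an aryl ring with a trifluoromethyl group, and N3 carries a methyl group.

B: And which bonds change as drawn?

A: The H8-C8 bond breaks and the H8-N3 bond forms. C8-C7 and C9-C5 each rise to a double bond, while C7-C9 and C5-N3 each drop to a single bond.

The step drawn here, read from left to right, is a [1,5] sigmatropic shift of hydrogen from a methyl group, cis to the imine carbon and facing the lone pair of nitrogen, to the nitrogen of a 1-azadiene, giving a dienamine.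

B: What did the forecaster make of the barrier from the structures alone?

A: The forecaster reasoned that the cost of bending the chain would govern the barrier. It thought a nitrogen end would accept hydrogen better than a carbon end. It also thought the trifluoromethyl group would acidify the hydrogens on C8 and lower the barrier a little more.

B: And the energy of the product?

A: The forecaster argued that trading a carbon-nitrogen double bond for a carbon-carbon double bond should cost energy. It thought the less substituted methylene end would add to that cost. It reasoned that the extended conjugation should offset part of it. It concluded that the product should lie above the reactant.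

B: How high is the climb in the calculation?

A: The setting, unless another is named: electronic energy, ωB97M-V/def2-TZVP//B3LYP-D3(BJ)/def2-SVP, the gas phase, with a barrier measured from the reactant at its lowest located minimum. The calculation finds a 27.8 kcal/mol barrier at ωB97M-V/def2-TZVP//B3LYP-D3(BJ)/def2-SVP in the gas phase, in electronic energy, above the reactant at its lowest located minimum. The blind forecast of 33.0 kcal/mol for the barrier in electronic energy above the reactant at its lowest located minimum at ωB97M-V/def2-TZVP//B3LYP-D3(BJ)/def2-SVP in the gas phase proved 5.2 kcal/mol too high.

B: That is the bare electronic energy. What comes beside it?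

A: Zero-point energy comes next, with a 25.0 kcal/mol barrier at ωB97M-V/def2-TZVP//B3LYP-D3(BJ)/def2-SVP in the gas phase, in electronic energy with zero-point energy, above the reactant at its lowest located minimum. Enthalpy brings a 24.4 kcal/mol barrier at ωB97M-V/def2-TZVP//B3LYP-D3(BJ)/def2-SVP in the gas phase, in enthalpy, above the reactant at its lowest located minimum.

B: And free energy?

A: The free energy of activation is the difference in free energy between the saddle point and the reactant minimum, the quantity that enters the rate of the step. The harmonic treatment gives a 25.8 kcal/mol barrier at ωB97M-V/def2-TZVP//B3LYP-D3(BJ)/def2-SVP in the gas phase, in free energy (harmonic, 1 atm), above the reactant at its lowest located minimum. Grimme's handling of the low modes gives a 25.7 kcal/mol barrier at ωB97M-V/def2-TZVP//B3LYP-D3(BJ)/def2-SVP in the gas phase, in free energy (low modes after Grimme, 1 atm), above the reactant at its lowest located minimum.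

B: Does the standard state matter?

A: The harmonic treatment there has a 25.8 kcal/mol barrier at ωB97M-V/def2-TZVP//B3LYP-D3(BJ)/def2-SVP in the gas phase, in free energy (harmonic, 1 M), above the reactant at its lowest located minimum. The Grimme treatment has a 25.7 kcal/mol barrier at ωB97M-V/def2-TZVP//B3LYP-D3(BJ)/def2-SVP in the gas phase, in free energy (low modes after Grimme, 1 M), above the reactant at its lowest located minimum.

B: Now keep the geometries and vary the method.

A: One set of structures, the saddle point and the minima on both sides as optimised at B3LYP-D3(BJ)/def2-SVP, gives a barrier in electronic energy above the reactant at its lowest located minimum in the gas phase of 24.4 kcal/mol at B3LYP-D3(BJ)/def2-SVP, 28.4 kcal/mol at B3LYP/6-31G(d), 25.9 kcal/mol at B3LYP-D3(BJ)/def2-TZVP, 23.6 kcal/mol at PBE0-D3(BJ)/def2-TZVP and 27.8 kcal/mol at ωB97M-V/def2-TZVP.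

B: And step by step from the level of the geometries?

A: Taking them in turn, in electronic energy in the gas phase, the change from B3LYP-D3(BJ)/def2-SVP to B3LYP/6-31G(d)//B3LYP-D3(BJ)/def2-SVP raises the barrier, counted from the reactant at its lowest located minimum, by 4.0 kcal/mol. Next, in electronic energy in the gas phase, the change from B3LYP-D3(BJ)/def2-SVP to B3LYP-D3(BJ)/def2-TZVP//B3LYP-D3(BJ)/def2-SVP raises the barrier, counted from the reactant at its lowest located minimum, by 1.5 kcal/mol. Finally, in electronic energy in the gas phase, the change from B3LYP-D3(BJ)/def2-SVP to PBE0-D3(BJ)/def2-TZVP//B3LYP-D3(BJ)/def2-SVP moves the barrier, counted from the reactant at its lowest located minimum, by 0.8 kcal/mol: the two values count as about the same.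

B: Where does the step lead?

A: The path spans a reaction energy of 2.0 kcal/mol at ωB97M-V/def2-TZVP//B3LYP-D3(BJ)/def2-SVP in the gas phase, in electronic energy, between the minima at the two ends of the path. It also spans a reaction energy of 2.3 kcal/mol at B3LYP-D3(BJ)/def2-SVP in the gas phase, in electronic energy, between the minima at the two ends of the path. The step shows a reaction energy of 2.3 kcal/mol at ωB97M-V/def2-TZVP//B3LYP-D3(BJ)/def2-SVP in the gas phase, in electronic energy, between the reactant and the product, each at its lowest located minimum. The blind forecast of 4.0 kcal/mol for the reaction energy in electronic energy between the reactant and the product, each at its lowest located minimum at ωB97M-V/def2-TZVP//B3LYP-D3(BJ)/def2-SVP in the gas phase proved 1.7 kcal/mol too high, which counts as a hit.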